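What the forecaster could see was the drawn reaction, `[H]/[N:2]=[CH:7]/[NH:4][C:5](=O)[NH2:1]>>[NH2:2][CH+:7][NH-:4].O=[C:5]=[NH:1]`, together with the list of the bonds that change and the setting of the calculation. What it could not see was any length, any bond order or any energy. The reactant `[H]/[N:2]=[CH:7]/[NH:4][C:5](=O)[NH2:1]` carries an imine nitrogen N2 on C7, an amide-type nitrogen N4 between C7 and the carbonyl carbon C5, and a terminal amino nitrogen N1 that bears H1. As drawn, N2-H1 forms, N1-H1 breaks and C5-N4 breaks, which gives the two products `[NH-:4][CH+:7][NH2:2]` and `[NH:1]=[C:5]=O`. The reacting atoms N2, C7, N4, C5, N1 and H1 make up a ring of six atoms at the transition state.

The forecaster reasoned that the groups involved should suit such a transfer across the ring. It reasoned that N4 shares its lone pair between the carbonyl group and the neighbouring imine, so that C5-N4 should be weakened. The forecaster thought the hydrogen on N1 acidic next to the carbonyl group, and it thought N2 a good acceptor for a proton. Even so, the forecaster argued that rupturing a carbon-nitrogen bond while shifting a hydrogen should be costly, and that the barrier should reflect this cost. The forecaster assumed that the products hold less bonding than the reactant, so it expected a transition state that would be late. For the hydrogen it expected two contacts of nearly equal length, with the forming one expected to be slightly the longer.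

Bond orders (Wiberg, IAO basis) and IAO charges are ours, at B3LYP-D3(BJ)/def2-SVP on the geometries of the data set of Grambow, Pattanaik and Green, as is any energy named at that level. The saddle point and the energies at B97-D3/def2-mSVP are that set's own: electronic energies in the gas phase, each side as the set optimised it, the molecules of a side together as one complex. The set checked that the motion of the imaginary mode fits the bonds that change, and it reports no path followed down from the saddle point.

The geometry at the saddle point comes before the energies. For the new bond to hydrogen the optimised structure has an N2-H1 distance of 1.22 Å at the transition state, set against an N2-H1 distance of 1.02 Å in the products' complex. On this contact: the blind forecast of 1.32 Å for N2-H1 at the transition state is 0.10 Å longer than the calculated value and counts as a hit. The bond that gives up the hydrogen shows an N1-H1 distance of 1.38 Å, beside an N1-H1 distance of 1.02 Å in the reactant. The blind forecast of 1.28 Å for N1-H1 at the transition state is 0.10 Å shorter than the calculated value and counts as a hit. Setting the two contacts side by side, N2-H1 at the transition state, 1.22 Å, is shorter than N1-H1, 1.38 Å. The blind forecast that the forming contact would be slightly the longer does not hold. For the carbon-nitrogen bond the computed structures give a C5-N4 distance of 1.40 Å in the reactant and a C5-N4 distance of 1.88 Å at the transition state.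

Bond orders say how much of each change is present in that one picture. On the hydrogen's two bonds: N2-H1 stands at 59% of its change in bond order, and N1-H1 stands at 60% of its change in bond order. For the carbon-nitrogen bond, C5-N4 stands at 56% of its change in bond order. Across the ring, on average the three forming and breaking bonds stand at 58% of their change in bond order, and the analysis returns a synchronicity of 0.98 at the transition state. The bonds that only change their order stand at a C7-N2 bond order of 1.55 at the transition state, an N4-C7 bond order of 1.35 and an N1-C5 bond order of 1.53. Of these, N4-C7 is drawn single on both sides, with the product written in a charge-separated form, so its change shows only in the computed order. As to the place of the saddle point between the two sides, the blind forecast that the transition state would be late does not hold: this is a central transition state.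

The charges add one item on the nitrogen that C5 leaves: the analysis assigns -0.32 e on N4 in the reactant and -0.49 e on N4 at the transition state.

The energies remain. Between the two sides the calculation finds a reaction energy that comes to 16.7 kcal/mol. The back reaction has a reverse barrier above the products' complex that comes to 27.4 kcal/mol. In the forward direction the saddle point stands at a barrier of 44.0 kcal/mol above the reactant. Regarding that height, the blind forecast of 37.0 kcal/mol for the barrier lies 7.0 kcal/mol under the calculated value. A second calculation, at the more reliable ωB97M-V/def2-TZVP//B3LYP-D3(BJ)/def2-SVP, gives this step a forward barrier of 56.4 kcal/mol and a reaction energy of +24.3 kcal/mol.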